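Start with what the forecaster had on the desk: the structures, the bonds that change, the level and the medium. What did it lack? Every number of the calculation. You get the same view now: `FC(F)(F)c1ccc[n:1][c:2]1[N:9]=[N+:3]=[N-:6]>>FC(F)(F)c1ccc[n:1]2[n:6][n:3][n:9][c:2]12`. The step drawn here, read from left to right, is an azide-tetrazole ring closure.

Read the drawing with me. N1 is the nitrogen of the pyridine ring, and its neighbour C2 carries the azide chain N9, N3, N6. The trifluoromethyl group stands on the other ring carbon next to C2, so C2 lies between that carbon and N1. Which bond is new? N1-N6 forms, and it is the one bond drawn as forming. The product as drawn carries a five-membered ring fused to the six-membered ring.

What would you reason from this? From the structures the forecaster pictured the lone pair of N1 being delivered into N6. The azide should have to swing toward N1 and bend out of its linear arrangement, and that should cost energy. The trifluoromethyl group was thought to pull electron density out of the ring. That pull should weaken N1 as a nucleophile and raise the barrier somewhat. The forecaster concluded that the electron-poor ring would push the barrier upward.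

And the saddle point? The forecaster reasoned that the benefit of the new ring would come only after closure. So the transition state should be central, with N1-N6 still stretched well beyond the final bond.

Now to the calculation. The level is PBE0-D3(BJ)/def2-TZVP//B3LYP-D3(BJ)/def2-SVP in the gas phase and the energies are given in electronic energy, unless something else is named; a barrier is counted from the minimum at the reactant end of the path. What lies between the two ends? The path has a single stage, and the transition state shows a single imaginary frequency of 282i cm-1.

How high is the climb from the open azide to that saddle point? The calculation gives a 20.3 kcal/mol barrier in electronic energy above the minimum at the reactant end of the path at PBE0-D3(BJ)/def2-TZVP//B3LYP-D3(BJ)/def2-SVP in the gas phase. The blind forecast of 23.0 kcal/mol for the barrier in electronic energy above the minimum at the reactant end of the path at PBE0-D3(BJ)/def2-TZVP//B3LYP-D3(BJ)/def2-SVP in the gas phase lies 2.7 kcal/mol over the calculated value. For the whole step you then have a reaction energy of -3.3 kcal/mol in electronic energy between the minima at the two ends of the path at PBE0-D3(BJ)/def2-TZVP//B3LYP-D3(BJ)/def2-SVP in the gas phase.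

Next, the forming bond. In the optimised structure you find N1-N6 at 1.97 Å at the transition state. The forecast of 2.00 Å for N1-N6 is 0.03 Å longer than the calculated value and counts as a hit. The closed ring has N1-N6 at 1.35 Å at the product end of the path.

How do the atoms and bonds look at the saddle point? Charges are IAO charges and bond orders are Wiberg bond orders in the IAO basis, at B3LYP-D3(BJ)/def2-SVP. Take the two atoms that meet. N1 carries a charge of -0.31 e on N1 at the reactant end of the path, then a charge of -0.18 e on N1 at the transition state. N6 carries a charge of -0.11 e on N6 at the reactant end of the path, then a charge of -0.06 e on N6 at the transition state.

Now the bond orders. The new bond shows an N1-N6 bond order of 0.45, and N1-N6 stands at 37% of its change in bond order. Along the azide and its link to the ring stand an N3-N6 bond order of 2.10 and a C2-N9 bond order of 1.21.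

Where, then, does all this place the saddle point on the path? The blind forecast that the transition state would be central does not hold: the transition state is early.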